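`N#Cc1ccc([C@H:8]2[CH:9]=[CH:3][CH2:1][CH:10]=[CH:5]2)cc1`

The bonds to look at are H8-C8, C1-H1 and H8-H1 in this reaction: `N#Cc1ccc([C@H:8]2[CH:9]=[CH:3][CH2:1][CH:10]=[CH:5]2)cc1>>N#Cc1ccc(-[c:8]2[cH:9][cH:3][cH:1][cH:10][cH:5]2)cc1.[H][H]`. The step drawn here, read from left to right, is a loss of dihydrogen from a cyclohexa-1,4-diene to an arene.

Start with the left-hand structure and read it as you would any substrate on a scheme. The reactant is a six-membered carbon ring with two ring double bonds, C9-C3 and C10-C5. Two saturated ring carbons, C8 and C1, separate those double bonds, and they stand opposite each other across the ring. Each of them is joined to two alkene carbons: C8 to C9 and C5, C1 to C3 and C10.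

Now the groups. C8 carries H8 and a benzene ring, and that benzene ring has a cyano group at the position opposite its link to C8. C1 is a methylene carbon: it carries H1, a second hydrogen and no other group. The four alkene carbons C9, C3, C10 and C5 each carry one hydrogen. The aryl group at C8 is therefore the one substituent on the ring, and the cyano group stands on that aryl ring, at no reacting atom.

On the right-hand side there are two molecules. One is the hydrogen molecule, H8 joined to H1. The other is a biaryl: the former diene ring is now a benzene ring, still linked at C8 to the ring with the cyano group.

Getting from left to right takes the following changes. H8-C8 breaks, C1-H1 breaks, and H8-H1 forms as a new bond, so two hydrogens from opposite ring carbons leave as one molecule. C1 keeps its second hydrogen. The hydrogens on C9, C3, C10 and C5 stay where they are, and so does the link between C8 and the aryl ring. Inside the ring, C8-C9, C8-C5, C3-C1 and C1-C10 each gain double-bond character. C9-C3 and C10-C5, drawn double on the left, become ring bonds of the arene on the right.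

At B3LYP-D3(BJ)/def2-SVP in the gas phase: electronic energies, counted from the minimum at the reactant end of the path; a bond's progress is the share made of its change in Wiberg bond order between the path's two ends. 45.4 kcal/mol is the barrier, -6.2 kcal/mol the reaction energy. The saddle point has H8-H1 at 1.05 Å (bond order 0.40), H8-C8 at 1.50 Å (bond order 0.46) and C1-H1 at 1.46 Å (bond order 0.49). On the mean the three forming and breaking bonds have come 46% of their way at the saddle point; the 45 steps of its class computed alike show a median of 47%, eight of ten between 46% and 48%: this step lies at the lower edge of that span. Up to a reaction energy of -3.4 kcal/mol, their median, these steps make up the more downhill half, with saddle points at a median of 46%; the other half at 48%: in this class the bonds have come less far at the saddle points of the more downhill steps; this step is of the more downhill half. Over 87 classes computed alike the classes' saddle points lie at a median of 27% in the most downhill third of the classes, by their median reaction energies (-107.9 kcal/mol to -31.5 kcal/mol), of 39% in the middle third and of 51% in the third at the uphill end (-9.5 kcal/mol to +39.7 kcal/mol); this step's class, at -3.4 kcal/mol, stands in the last third; for related steps textbooks know this direction, the more downhill the earlier the saddle point, as the Hammond postulate.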